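Bonds to make and break in `C[Si](C)(C)C[C@H:8](C)[C:3](=O)[CH:9]=[N+:2]=[N-:1]>>C[Si](C)(C)C[C@H:8](C)[CH:9]=[C:3]=O.[N:2]#[N:1]`: C8-C9 is new, C8-C3 and C9-N2 are gone. As drawn, from left to right, this step is a Wolff rearrangement.

Left side first: one molecule, a diazo ketone. C3 is its carbonyl carbon, bonded to the oxygen, to C8 and to C9. C9 carries one hydrogen and the diazo unit, a chain from C9 through N2 to N1, drawn with a positive formal charge on N2 and a negative one on N1. C8 is a stereocentre; besides C3 it carries a hydrogen, a methyl group and a trimethylsilylmethyl group.

Right side: two molecules, a ketene and dinitrogen. C8 passes from C3 to C9. In the ketene, C9 is bonded to its hydrogen, to C8 and to C3, while C3 has just two neighbours, C9 and the oxygen, with a double bond to the oxygen. C3-C9 is drawn single on the left and double on the right. N2-N1 is drawn double on the left and triple in dinitrogen, a neutral molecule with no formal charges on N2 or N1.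

Reaction energies are differences between the separate, relaxed molecules of the two sides; all energies are electronic energies in the gas phase; both levels are run on one set of geometries, from B3LYP-D3(BJ)/def2-SVP. From M06-2X/def2-TZVP to ωB97M-V/def2-TZVP this step's reaction energy goes from -30.9 kcal/mol to -32.3 kcal/mol: the reaction energy shifts by -1.4 kcal/mol. Among the 110 steps counted for this class, the median shift is -1.4 kcal/mol, with eight of ten between -1.6 kcal/mol and -1.2 kcal/mol; among those counted, this step lies inside that span. For a further step in this class, its reaction energy at M06-2X/def2-TZVP less 1.4 kcal/mol stands for the one at ωB97M-V/def2-TZVP, with a margin of 0.2 kcal/mol, as far as that span reaches from the median; such a margin covers the move from one level to the other and says nothing of the error left at the second. Worked on this step, -30.9 kcal/mol less 1.4 kcal/mol makes -32.3 kcal/mol: the value at ωB97M-V/def2-TZVP, to the tenth.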